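I read the bonds off the drawing, `CCOC(=O)[C:5]1=[N:8][C@@H:9](C)[CH2:1]1>>CCOC(=O)[C:5](/[N:8]=[CH:9]\C)=[CH2:1]`. C1-C9 breaks. C1-C5 rises to a double bond. N8-C9 rises to a double bond. C5-N8 drops to a single bond. The reactant has a four-membered ring with one nitrogen in it. The ester group stands on C5 and the methyl group on C9. The step drawn here, read from left to right, is a four-electron ring opening of a 1-azetine.

Now my questions. How high is the saddle point of this step? Does that height stay one number when I change the kind of energy? What do other levels give on the same geometries? What does a continuum solvent do to it? And where does the step end?

I fix the convention before I touch a number: what follows is electronic energy at ωB97M-V/def2-TZVP on geometries from B3LYP-D3(BJ)/def2-SVP in the gas phase wherever nothing else is named, with each barrier counted from the reactant at its lowest located minimum. I start from the bare electronic energy, and the calculation gives a 40.8 kcal/mol barrier in electronic energy above the reactant at its lowest located minimum at ωB97M-V/def2-TZVP//B3LYP-D3(BJ)/def2-SVP in the gas phase.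

At my next stop I write down a 39.0 kcal/mol barrier in electronic energy with zero-point energy above the reactant at its lowest located minimum at ωB97M-V/def2-TZVP//B3LYP-D3(BJ)/def2-SVP in the gas phase. For the stop after that I get a 38.9 kcal/mol barrier in enthalpy above the reactant at its lowest located minimum at ωB97M-V/def2-TZVP//B3LYP-D3(BJ)/def2-SVP in the gas phase. My entry then is a 39.2 kcal/mol barrier in free energy (harmonic, 1 atm) above the reactant at its lowest located minimum at ωB97M-V/def2-TZVP//B3LYP-D3(BJ)/def2-SVP in the gas phase.

The low modes are next. The treatment after Grimme places each vibration's entropy between that of a harmonic oscillator and that of a free rotor, the softer the vibration the closer to the rotor, and it keeps zero-point energy and enthalpy harmonic. With that treatment I note a 39.2 kcal/mol barrier in free energy (low modes after Grimme, 1 atm) above the reactant at its lowest located minimum at ωB97M-V/def2-TZVP//B3LYP-D3(BJ)/def2-SVP in the gas phase.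

I change the standard state now. The harmonic treatment gives a 39.2 kcal/mol barrier in free energy (harmonic, 1 M) above the reactant at its lowest located minimum at ωB97M-V/def2-TZVP//B3LYP-D3(BJ)/def2-SVP in the gas phase. The treatment after Grimme gives a 39.2 kcal/mol barrier in free energy (low modes after Grimme, 1 M) above the reactant at its lowest located minimum at ωB97M-V/def2-TZVP//B3LYP-D3(BJ)/def2-SVP in the gas phase.

I leave the kind of energy and keep the geometries. On the geometries optimised at B3LYP-D3(BJ)/def2-SVP, the saddle point's and those of the minima on both sides, the barrier in electronic energy above the reactant at its lowest located minimum in the gas phase comes to 37.3 kcal/mol at B3LYP-D3(BJ)/def2-SVP, 40.8 kcal/mol at PBE0-D3(BJ)/def2-SVP, 39.8 kcal/mol at PBE0-D3(BJ)/def2-TZVP and 40.8 kcal/mol at ωB97M-V/def2-TZVP. I set two of these against the level of the geometry. Set against B3LYP-D3(BJ)/def2-SVP, PBE0-D3(BJ)/def2-SVP//B3LYP-D3(BJ)/def2-SVP raises the barrier, counted from the reactant at its lowest located minimum, by 3.4 kcal/mol, both in electronic energy in the gas phase. Set against B3LYP-D3(BJ)/def2-SVP, PBE0-D3(BJ)/def2-TZVP//B3LYP-D3(BJ)/def2-SVP raises the barrier, counted from the reactant at its lowest located minimum, by 2.5 kcal/mol, both in electronic energy in the gas phase.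

Solvent comes last, and I take four continuum models one at a time. Going from the gas phase to a conductor-like polarizable continuum model of acetonitrile at B3LYP-D3(BJ)/def2-SVP, in electronic energy, moves the barrier, counted from the reactant at its lowest located minimum, by 0.2 kcal/mol, which counts as about the same. Going from the gas phase to the SMD (solvation model based on density) continuum model of acetonitrile at B3LYP-D3(BJ)/def2-SVP, in electronic energy, moves the barrier, counted from the reactant at its lowest located minimum, by 0.8 kcal/mol, which counts as about the same. Going from the gas phase to a conductor-like polarizable continuum model of toluene at B3LYP-D3(BJ)/def2-SVP, in electronic energy, moves the barrier, counted from the reactant at its lowest located minimum, by 0.1 kcal/mol, which counts as about the same. Going from the gas phase to the SMD (solvation model based on density) continuum model of toluene at B3LYP-D3(BJ)/def2-SVP, in electronic energy, moves the barrier, counted from the reactant at its lowest located minimum, by 0.8 kcal/mol, which counts as about the same.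

Now the end of the step. I find a -7.9 kcal/mol reaction energy in electronic energy between the minima at the two ends of the path at B3LYP-D3(BJ)/def2-SVP in the gas phase. The step closes with a -3.4 kcal/mol reaction energy in electronic energy between the minima at the two ends of the path at ωB97M-V/def2-TZVP//B3LYP-D3(BJ)/def2-SVP in the gas phase.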